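I begin with what the forecaster had. It could see the structures, the bonds that change, the level and the medium. It could see no number from the calculation. I take the same position and read the step as drawn: `COC(=O)[C:1](=[CH2:4])[C:8](C(=O)OC)=[N+:2]=[N-:9]>>COC(=O)[C:1]1=[C:8](C(=O)OC)[N:2]=[N:9][CH2:4]1`.

I start with the reactant. C1 carries an ester group and is joined by a double bond to the methylene end C4. C1 is also bonded to C8. C8 carries the other ester group and the diazo unit, N2 then N9. N9 is the terminal nitrogen. The product is a five-membered ring. I walk around that ring: C1, C8, N2, N9, C4, and back to C1. One new bond closes it, C4-N9. C1-C8 rises to a double bond, and C4-C1 and C8-N2 drop to single bonds. No bond breaks.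

As drawn, from left to right, this step is a 1,5-electrocyclisation of a vinyldiazo compound to a 3H-pyrazole.

Next comes the forecaster's reasoning, and I keep it apart from the numbers. The forecaster reasoned that the ester group on C8 would stabilise the diazo reactant by taking up its negative charge on the carbonyl. It expected that this would raise the price of disturbing that conjugation. The forecaster thought the ester group on C1 would make C4 a poorer terminus in electrons. It reasoned that this would help N9 approach, mistaking N9 for the nucleophilic end, which in a diazo compound is the carbon. The second effect was expected to offset the other only in part. From that balance the forecaster judged that the barrier could be named as one figure.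

The forecaster pictured the two termini still well separated at the transition state. It guessed a distance for C4-N9 from that picture. The forecaster placed the transition state in the middle of the path. It reasoned that the step would release energy on forming the ring, and that the pi reorganisation would still have to be well under way there. So it expected neither an early nor a late saddle point.

I turn to the calculation now, one question at a time. The height comes before anything else. What follows is free energy (low modes after Grimme, 1 atm) at ωB97M-V/def2-TZVP on geometries from B3LYP-D3(BJ)/def2-SVP in the gas phase wherever nothing else is named, with each barrier counted from the minimum at the reactant end of the path. Then the climb itself. Keeping the structures of the saddle point and of the minima on both sides as B3LYP-D3(BJ)/def2-SVP gave them, the barrier in free energy (low modes after Grimme, 1 atm) above the minimum at the reactant end of the path in the gas phase is 28.4 kcal/mol at B3LYP-D3(BJ)/def2-SVP, 31.7 kcal/mol at M06-2X/6-311+G(d,p), 29.6 kcal/mol at ωB97X-D/6-311+G(d,p), 29.8 kcal/mol at ωB97X-D/def2-TZVP and 29.0 kcal/mol at ωB97M-V/def2-TZVP. The blind forecast of 22.0 kcal/mol for the barrier in free energy (low modes after Grimme, 1 atm) above the minimum at the reactant end of the path at ωB97M-V/def2-TZVP//B3LYP-D3(BJ)/def2-SVP in the gas phase came out 7.0 kcal/mol too low.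

Next I ask what the ring pays for all this. The calculation gives a reaction energy in free energy (low modes after Grimme, 1 atm) between the minima at the two ends of the path at ωB97M-V/def2-TZVP//B3LYP-D3(BJ)/def2-SVP in the gas phase that comes to -5.7 kcal/mol.

Now the new bond. The closed ring has C4-N9 at 1.46 Å at the product end of the path. The optimised saddle point has C4-N9 at 2.15 Å at the transition state. The forecast of 2.20 Å for C4-N9 came out 0.05 Å too long, which counts as a hit.

I need a scale for the bonds next. The charges are IAO charges and the bond orders are of Wiberg's kind, in the IAO basis, at B3LYP-D3(BJ)/def2-SVP. The new bond shows a bond order of 0.46 for C4-N9 at the transition state. The two carbon-carbon bonds of the chain show a bond order of 1.37 for C1-C8 and a bond order of 1.40 for C4-C1. The nitrogen pair shows a bond order of 2.14 for N2-N9. Along the path the bonds change in one stage. C4-N9 has covered 43% of the way to its product bond order at the transition state. The blind forecast that the transition state would be central holds: this is a central transition state.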